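Let us begin at the reactant end of the path, where no bond has changed yet and you have only the drawing to work from. Here is the step, with its labels: `O=[C:7]1[CH:6]=[CH:4][C@@H:2]1C1CCC1>>O=[C:7]=[CH:6]/[CH:4]=[CH:2]/C1CCC1`. On the left you see two four-membered rings joined by a single bond. Walk around the ring that reacts: C7 carries the oxygen as a carbonyl group, C6 and C4 share the double bond, C2 carries the cyclobutyl ring and one hydrogen, and C2 is bonded back to C7. On the right that ring is gone. You read an open chain from the oxygen through C7, C6 and C4 to C2, and the cyclobutyl ring is drawn alike on both sides.

As drawn, from left to right, this step is an electrocyclic ring opening of a cyclobutenone to a vinylketene.

Now compare the two drawings bond by bond. C7-C2 breaks. C7-C6 rises to a double bond. C4-C2 rises to a double bond. C6-C4 drops to a single bond. C7 ends up with two double bonds, one to the oxygen and one to C6. So the drawing tells you what changes, and it leaves you to ask where and at what price.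

Energies and bond orders come in here, so you need two conventions. For everything that comes, unless something else is named, barriers are counted from the minimum at the reactant end of the path and given in electronic energy, in the gas phase, at B3LYP-D3(BJ)/def2-SVP. Likewise, the bond orders are of Wiberg's kind, in the IAO basis.

What do C7-C2 and the energy look like near the start of the stretch? In the calculation, the point at 1% of the stretch of the path in which the bonds change has an electronic energy at B3LYP-D3(BJ)/def2-SVP in the gas phase of 8.0 kcal/mol above the minimum at the reactant end of the path, with 1.67 Å for C7-C2 (bond order 0.86).

Where does the transition state lie? The transition state lies at 56% of the stretch of the path in which the bonds change.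

And how high does it stand? The climb comes out as a barrier that comes to 24.2 kcal/mol in electronic energy above the minimum at the reactant end of the path at B3LYP-D3(BJ)/def2-SVP in the gas phase. Right beside it comes a barrier that comes to 27.4 kcal/mol in electronic energy above the minimum at the reactant end of the path at ωB97M-V/def2-TZVP//B3LYP-D3(BJ)/def2-SVP in the gas phase.

Is that transition state early, central or late? Early or late is judged here by the bond order: the breaking bond has come 55% of its way at the transition state (early under 40%, late over 60%), which makes it central; the place on the way, in per cent of the stretch, is a second measure.

At which point is C7-C2 half changed? C7-C2 is half changed at 53% of the stretch of the path in which the bonds change.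

Along the path the bonds change in one stage.

Now go on over the top, toward the right side of your drawing. Stay with C7-C2: in the calculation, the point at 96% of the stretch of the path in which the bonds change has an electronic energy at B3LYP-D3(BJ)/def2-SVP in the gas phase of 12.3 kcal/mol above the minimum at the reactant end of the path, with 2.42 Å for C7-C2 (bond order 0.12).

From the point at 96% of that stretch the energy has 17.9 kcal/mol yet to fall to the minimum at the product end of the path. The calculation gives a reaction energy of -5.6 kcal/mol in electronic energy between the minima at the two ends of the path at B3LYP-D3(BJ)/def2-SVP in the gas phase.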